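Let us put up what the forecaster could see: the structures, the bonds that change, the level, the medium and the question. The forecaster could see no number of the calculation. Here is the step on the board: `O(c1ccccc1)[C@:11]([O-:8])(OC(C)(C)C)[NH2+:5]C[C@H]1O[C@H]2[C@H](O)[C@]1(O)CCO2.[nH:3]1[c:10](cccc1)=[O:6]>>[OH:8][C@:11](Oc1ccccc1)([NH:5]C[C@@H]1[C@@]2([C@@H](O)[C@@H](OCC2)O1)O)OC(C)(C)C.[c:10]1([OH:6])[n:3]cccc1`.

Let us read the left side. C11 carries a tert-butoxy group, a phenoxy group, N5 and O8. N5 bears a formal positive charge and O8 a formal negative one. In the pyridone, H3 is bonded to N3 and O6 is doubly bonded to C10. On the right, the former H3 is bonded to O8 and the former H5 is bonded to O6. O8-H3 and H5-O6 form, and N5-H5 and N3-H3 break. The step is a proton relay by way of 2-pyridone that turns a zwitterionic tetrahedral adduct into the neutral one.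

Now the forecaster's reasoning. The forecaster reasoned that separated charges on atoms bonded to the same carbon should be very costly. The forecaster concluded that the neutralisation should be strongly downhill. The forecaster pictured H3 reaching O8 early. That should leave the pyridone with pyridonate character and make O6 a much better base. The passage of H5 from N5 to O6 would then be the remaining event at the saddle. The forecaster expected a transition state early for H5. N5-H5 should be moderately stretched, and the forming H5-O6 contact should be the longer of the two. The forecaster reasoned that zero-point and thermal corrections should shrink the barrier, and that the tight cyclic saddle should add a little back.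

Now we turn to the calculation. A neural network potential named OrbMol v2 yielded energies and geometries. For the energies, the measure is gas-phase free energy (low modes after Grimme, 1 atm and 298 K), from the starting minimum, unless noted; at the start of the path the molecules form one complex.

The calculation shows a 2.4 kcal/mol barrier. The blind guess of 2.5 kcal/mol for the barrier ended up 0.1 kcal/mol too high. Next comes a -1.9 kcal/mol reaction energy, between the two end minima, where the products remain together as one complex. The path began from a single starting conformer.

Let us take H5 at N5. The reactants have an N5-H5 separation of 1.05 Å at the reactant end. The saddle point has N5-H5 at 1.33 Å at the transition state. The guess of 1.21 Å for N5-H5 turned out 0.12 Å too short.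

Now we look at H3. The reactants show an N3-H3 length of 1.05 Å at the reactant end of the path. At the transition state we read an N3-H3 distance of 1.14 Å at the transition state, with O8-H3 of length 1.37 Å at the saddle point. The product has O8-H3 of length 1.00 Å at the path's end. N5-H5 at the transition state, 1.33 Å, is longer than N3-H3, 1.14 Å. The guess that H3 would reach O8 early, ahead of the passage of H5, did not hold.

Bond orders give us a second view of the same picture. Here the Wiberg bond orders stem from GFN2-xTB. For H3, the saddle point carries an O8-H3 bond order of 0.26 at the transition state and an N3-H3 bond order of 0.62. For H5 at N5, we write down an N5-H5 bond order of 0.37. Two further bonds belong on the board, with a C11-O8 bond order of 1.19 and an O6-C10 bond order of 1.32.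

That leaves H5 at O6. The product has H5-O6 at 0.99 Å in the path's last minimum. The saddle point carries an H5-O6 bond order of 0.49 at the saddle and an H5-O6 distance of 1.17 Å in the transition structure. The forecast of 1.33 Å for H5-O6 was 0.16 Å too long. The potential aims to copy ωB97M-V in def2-TZVPD. A shift fitted to DFT on related steps lowered the energy of the saddle point by three tenths of a kcal/mol.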